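Which groups sit on or next to the reacting atoms in `F[C:6]([CH:3]=[CH2:4])=[CH2:2].N#C[C:1]#[C:7]C#N>>N#C[C:1]1=[C:7](C#N)[CH2:2][C:6](F)=[CH:3][CH2:4]1`? As drawn, from left to right, this step is a Diels-Alder reaction with an alkyne as the dienophile.

What are the two molecules on the left? The diene `[CH2:4]=[CH:3][C:6](=[CH2:2])F` has the four-carbon chain C2, C6, C3, C4. C2 and C4 are its two methylene ends, and these are the diene atoms that react. C6, next to C2, carries a fluorine atom, and C3, next to C4, carries one hydrogen atom. The alkyne `N#C[C:1]#[C:7]C#N` has its triple bond between C1 and C7, and each of these two reacting carbons carries a cyano group.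

What stands on the right? The product `N#C[C:1]1=[C:7](C#N)[CH2:2][C:6](F)=[CH:3][CH2:4]1` is a single ring of six carbons, in the sequence C1, C7, C2, C6, C3, C4. The two cyano groups stand on the neighbouring ring atoms C1 and C7, and the fluorine atom stands on C6.

Which bonds are new, and which are gone? C4-C1 forms, and C2-C7 forms. C6-C2 drops to a single bond, and C4-C3 drops to a single bond. C3-C6 rises to a double bond. C1-C7, a triple bond on the left, is a double bond on the right. No link between two atoms is lost altogether.

One set of geometries, optimised at B3LYP-D3(BJ)/def2-SVP, serves both levels; the comparison is of electronic energies in the gas phase; reaction energies are differences between the separate, relaxed molecules of the two sides. For this step the calculation gives a reaction energy of -66.3 kcal/mol at M06-2X/def2-TZVP and of -69.9 kcal/mol at ωB97M-V/def2-TZVP: a shift of -3.6 kcal/mol. Within the class, over 121 counted steps, the shift has its median at -4.1 kcal/mol; -5.1 kcal/mol to -3.3 kcal/mol holds eight of ten; this step, one of those counted, lies inside that span. For a further step in this class, the class's rule gives that step's reaction energy at ωB97M-V/def2-TZVP as the one at M06-2X/def2-TZVP less 4.1 kcal/mol, give or take 1.0 kcal/mol, as far as that span reaches from the median; it is the shift's spread that the margin measures: how near either level comes to the true value is another matter. For this step the rule yields -66.3 kcal/mol less 4.1 kcal/mol, that is -70.4 kcal/mol, against -69.9 kcal/mol at ωB97M-V/def2-TZVP, a gap of 0.5 kcal/mol, inside the margin.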